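Student: How high is the barrier of this step, when one saddle point can be quoted as several different numbers?

Tutor: Begin with the drawing: `C[Si](C)(C)Oc1ccc[c:5](-[c:4]2[n:1][o:6][c:9](=O)[o:7]2)c1>>C[Si](C)(C)Oc1ccc[c:5]([N:1]=[C:4]=[O:7])c1.O=[C:9]=[O:6]`. On the left, C4 carries the aryl ring at C5, and a silyloxy group sits meta to C5 on that ring. C4 also bears N1 and O7. N1 is joined to O6, O6 to C9, and C9 to O7, and C9 carries a carbonyl oxygen as well. The heterocycle of the reactant has five members. On the right, C5 sits on N1, C4 stands between N1 and O7, and C9 leaves with O6 as carbon dioxide. So C5-C4, N1-O6 and C9-O7 break, and C5-N1 forms.

As drawn, from left to right, this step is a loss of carbon dioxide from a dioxazolone to an isocyanate (the Lossen type).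

What might one expect from these structures alone? The forecaster pictured a single transition state in which the aryl shift would run alongside the cleavage of N1-O6. It reasoned that an aryl group should migrate well because its pi system could bridge C4 and N1. The forecaster thought that the weak nitrogen-oxygen bond would ease the climb. The forecaster expected the step to run downhill, since ring bonds would be traded for the strong cumulated double bonds of carbon dioxide and the isocyanate, and an extra particle would be released.

Now to the numbers. What follows is electronic energy at ωB97M-V/def2-TZVP on geometries from B3LYP-D3(BJ)/def2-SVP in the gas phase wherever nothing else is named, with each barrier counted from the reactant at its lowest located minimum.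

The saddle point lies at a barrier of 45.5 kcal/mol in electronic energy above the reactant at its lowest located minimum at ωB97M-V/def2-TZVP//B3LYP-D3(BJ)/def2-SVP in the gas phase. The blind forecast of 33.0 kcal/mol for the barrier in electronic energy above the reactant at its lowest located minimum at ωB97M-V/def2-TZVP//B3LYP-D3(BJ)/def2-SVP in the gas phase came out 12.5 kcal/mol too low.

Vibrations enter next, and the first kind of energy to carry them shows a barrier of 42.3 kcal/mol in electronic energy with zero-point energy above the reactant at its lowest located minimum at ωB97M-V/def2-TZVP//B3LYP-D3(BJ)/def2-SVP in the gas phase. Then comes a barrier of 43.0 kcal/mol in enthalpy above the reactant at its lowest located minimum at ωB97M-V/def2-TZVP//B3LYP-D3(BJ)/def2-SVP in the gas phase. After that stands a barrier of 40.8 kcal/mol in free energy (harmonic, 1 atm) above the reactant at its lowest located minimum at ωB97M-V/def2-TZVP//B3LYP-D3(BJ)/def2-SVP in the gas phase. The low modes can be handled differently, which gives a barrier of 41.3 kcal/mol in free energy (low modes after Grimme, 1 atm) above the reactant at its lowest located minimum at ωB97M-V/def2-TZVP//B3LYP-D3(BJ)/def2-SVP in the gas phase.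

The standard state of a free energy is the reference at which the molecules are taken to stand, a fixed pressure for a gas and a fixed concentration for dissolved molecules. With a concentration as reference, the harmonic treatment gives a barrier of 40.8 kcal/mol in free energy (harmonic, 1 M) above the reactant at its lowest located minimum at ωB97M-V/def2-TZVP//B3LYP-D3(BJ)/def2-SVP in the gas phase. The Grimme treatment on that same reference gives a barrier of 41.3 kcal/mol in free energy (low modes after Grimme, 1 M) above the reactant at its lowest located minimum at ωB97M-V/def2-TZVP//B3LYP-D3(BJ)/def2-SVP in the gas phase.

The count also has a second starting point. Back in electronic energy, the minimum at the reactant end of the path serves as zero and gives a barrier of 45.5 kcal/mol in electronic energy above the minimum at the reactant end of the path at ωB97M-V/def2-TZVP//B3LYP-D3(BJ)/def2-SVP in the gas phase.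

Now for where the step leads. The calculation finds a reaction energy in electronic energy between the minima at the two ends of the path at ωB97M-V/def2-TZVP//B3LYP-D3(BJ)/def2-SVP in the gas phase that comes to -39.3 kcal/mol. Its companion on the same two minima is a reaction energy in electronic energy between the minima at the two ends of the path at B3LYP-D3(BJ)/def2-SVP in the gas phase that comes to -43.4 kcal/mol. The separate molecules show a reaction energy in electronic energy between the separate, relaxed molecules of the two sides at ωB97M-V/def2-TZVP//B3LYP-D3(BJ)/def2-SVP in the gas phase that comes to -37.3 kcal/mol. The blind forecast of -55.0 kcal/mol for the reaction energy in electronic energy between the separate, relaxed molecules of the two sides at ωB97M-V/def2-TZVP//B3LYP-D3(BJ)/def2-SVP in the gas phase came out 17.7 kcal/mol too low.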